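The carbons whose bonds change carry their atom labels in the step as drawn: `CN1[CH2:8][C:5](c2ccc(C#N)cc2)=[C:1](C)[CH2:6]1>>Cn1[cH:8][c:5](-c2ccc(C#N)cc2)[c:1](C)[cH:6]1.[H][H]`. As drawn, from left to right, this step is a loss of dihydrogen from a five-membered ring (a 1,4-elimination across the ring).

One bond is new on the product side: H8-H6, which joins the two hydrogens as dihydrogen. Two bonds are gone: H8-C8 and C6-H6. The left side is a single molecule, a dihydropyrrole, with a ring of one nitrogen and four carbons and a methyl group on that nitrogen. C8 and C6 are the two ring carbons bonded to the nitrogen, and each of them carries two hydrogens in this molecule. H8 is one of the pair on C8, and H6 is one of the pair on C6. C5 and C1 complete the ring, and the double bond of the left side lies between them. C5 carries a phenyl ring with a cyano group para to the point of attachment. C1 carries a methyl group. Neither C5 nor C1 carries a hydrogen. The right side holds two molecules: dihydrogen and a substituted pyrrole, in which C8 and C6 each bear one hydrogen. In that pyrrole, C8-C5 gains double-bond character. C1-C6 gains double-bond character as well. C5-C1 drops to a single bond. No atom carries a formal charge on either side of the step.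

Electronic energies in the gas phase are used throughout; a reaction energy is the difference between the separate, relaxed molecules of the two sides; the two levels differ in how the energy is computed, not in the structures: the geometries are those of B3LYP-D3(BJ)/def2-SVP. This step's reaction energy is 3.2 kcal/mol at B3LYP/def2-SVP and 5.3 kcal/mol at B3LYP-D3(BJ)/def2-SVP: a shift of +2.1 kcal/mol. In this class, with 210 steps counted, the same change of level shifts the reaction energy by +1.7 kcal/mol in the median, by +1.4 kcal/mol to +2.1 kcal/mol in eight of ten; among those counted, this step lies at the upper end of that span. Given a further step of the class, the reaction energy at B3LYP-D3(BJ)/def2-SVP is estimated as the one at B3LYP/def2-SVP plus 1.7 kcal/mol, usually to within 0.4 kcal/mol, that span's farthest reach from its median; the margin is on the shift between the two levels alone, not on how accurate either level is. Applied to this step, the rule turns 3.2 kcal/mol into 4.9 kcal/mol (plus 1.7 kcal/mol); the value computed at B3LYP-D3(BJ)/def2-SVP is 5.3 kcal/mol; the difference, 0.4 kcal/mol, is inside the margin.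

How often such an estimate holds was counted on some computed cases of the class; for further cases it may hold less often.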